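An acetyl group and a furan ring stand at the two ends of the reactant in `C[C:8](=[O:9])[N-:6][N+:2]#[C:4]c1ccco1>>C[c:8]1[o:9][c:4](-c2ccco2)[n:2][n:6]1`. As drawn, from left to right, this step is a ring closure of an N-acyl nitrile imine to a 1,3,4-oxadiazole. In the reactant, C8 carries a methyl group, is doubly bonded to O9 and is singly bonded to N6. N6 bears the formal negative charge and is bonded to N2, which bears the formal positive charge. N2 is triply bonded to C4, and C4 carries the furan ring through the ring carbon next to the furan oxygen. The five atoms O9, C8, N6, N2 and C4 thus make up an open chain, with O9 at one end and C4 at the other. The two formal charges cancel, so the reactant is neutral overall. As drawn, O9 has one neighbour, C8, and C4 has two, N2 and the furan carbon. The step joins the two ends of the chain: C4-O9 forms, and it is the one new bond. C8-O9 drops to a single bond, and N6-C8 rises to a double bond. C4-N2, triple in the reactant, drops to a double bond. No bond breaks, no hydrogen moves, and neither the methyl group nor the furan ring takes part in the bond changes. The product holds a new five-membered ring of O9, C8, N6, N2 and C4, with no formal charge on N6 or N2; O9 now links C8, which bears the methyl group, to C4, which bears the furan ring. On geometries from B3LYP-D3(BJ)/def2-SVP throughout: electronic energies in the gas phase, with barriers from the reactant at its lowest located minimum. 5.7 kcal/mol at B3LYP-D3(BJ)/def2-SVP, 4.6 kcal/mol at B3LYP-D3(BJ)/def2-TZVP: this step's barrier moves by -1.1 kcal/mol between the two. Eight of ten of the 97 steps of its class computed alike show a move between -0.9 kcal/mol and -0.1 kcal/mol, with a median of -0.2 kcal/mol: this step lies under the lower end of that span. A small median move, -0.2 kcal/mol: what counts on a next step of this class computed alike is the allowance, 0.7 kcal/mol around the barrier at B3LYP-D3(BJ)/def2-SVP with the median added: it held in eight of ten or more of these steps. For this step the sum is 5.5 kcal/mol and the barrier at B3LYP-D3(BJ)/def2-TZVP 4.6 kcal/mol: 0.9 kcal/mol apart, outside the allowance; without the median added the miss is 1.1 kcal/mol; this step is one of the 97 steps counted.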